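`CC[C:2](C(=O)OC)=[N+:3]=[N-:9].c1coc([C:4]#[CH:8])c1`

An ethyl group and a methyl ester group sit on the diazo carbon C2, and N9 is the terminal nitrogen of the diazo group, bound to N3. On the alkyne, a furan ring sits on the internal carbon C4, and the terminal carbon C8 carries a hydrogen. The step as drawn is `CC[C:2](C(=O)OC)=[N+:3]=[N-:9].c1coc([C:4]#[CH:8])c1>>CC[C@:2]1(C(=O)OC)[N:3]=[N:9][CH:8]=[C:4]1c1ccco1`. The step drawn here, read from left to right, is a 1,3-dipolar cycloaddition of a diazo compound to an alkyne. Two bonds form, C2-C4 and N9-C8, and they close a five-membered ring that keeps the ethyl and ester groups on C2 and the furan ring on C4. In the same step C2-N3 drops to a single bond and C4-C8 drops to a double bond.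

The forecaster reasoned that the ester would pull electron density from the diazo group. It reasoned that the furan ring would donate into the triple bond and would stabilise a partial charge developing at C4. The forecaster expected the ethyl and ester groups to raise the barrier on the way to a quaternary C2. The forecaster reasoned that the step would trade a triple bond and the cumulated diazo linkage for two sigma bonds, a carbon-carbon double bond and a nitrogen-nitrogen double bond. It expected this trade to run downhill. It expected the lost conjugation between ester and diazo group to trim the gain.

How high, then, is the climb to the saddle point? The level is ωB97M-V/def2-TZVP//B3LYP-D3(BJ)/def2-SVP in the gas phase, the energies are given in electronic energy and a barrier is counted from the separated molecules, unless something else is named. The calculation gives a barrier of 17.2 kcal/mol at ωB97M-V/def2-TZVP//B3LYP-D3(BJ)/def2-SVP in the gas phase, in electronic energy, above the separated molecules. The blind forecast of 16.0 kcal/mol for the barrier in electronic energy above the separated molecules at ωB97M-V/def2-TZVP//B3LYP-D3(BJ)/def2-SVP in the gas phase turned out 1.2 kcal/mol too low, which counts as a hit.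

The count can also start elsewhere, at the complex that the two partners form. That zero yields a barrier of 23.4 kcal/mol at ωB97M-V/def2-TZVP//B3LYP-D3(BJ)/def2-SVP in the gas phase, in electronic energy, above the complex of the two partners. The distance between the two zeros has its own figure: counted from the complex of the two partners the barrier in electronic energy at B3LYP-D3(BJ)/def2-SVP in the gas phase is 8.5 kcal/mol higher than counted from the separated molecules. The depth of the complex is no sharp number here: in a double-zeta basis close partners borrow each other's basis functions, and that lowers both the complex and the transition state by a few kcal/mol against the separated molecules.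

Now the level of theory, with the structures left as they are. Keeping the structures of the saddle point and of the minima on both sides as B3LYP-D3(BJ)/def2-SVP gave them, the barrier in electronic energy above the separated molecules in the gas phase is 12.7 kcal/mol at B3LYP-D3(BJ)/def2-SVP, 16.8 kcal/mol at B3LYP-D3(BJ)/def2-TZVP, 15.5 kcal/mol at M06-2X/6-31G(d), 16.2 kcal/mol at ωB97X-D/def2-SVP and 17.2 kcal/mol at ωB97M-V/def2-TZVP. Each of these levels can be set against the one that produced the geometries. Keeping the functional, from B3LYP-D3(BJ)/def2-SVP to B3LYP-D3(BJ)/def2-TZVP//B3LYP-D3(BJ)/def2-SVP the barrier, counted from the separated molecules, rises by 4.1 kcal/mol; both barriers are in electronic energy in the gas phase. Changing the functional and the basis set, from B3LYP-D3(BJ)/def2-SVP to M06-2X/6-31G(d)//B3LYP-D3(BJ)/def2-SVP the barrier, counted from the separated molecules, rises by 2.8 kcal/mol; both barriers are in electronic energy in the gas phase. Changing the functional alone, from B3LYP-D3(BJ)/def2-SVP to ωB97X-D/def2-SVP//B3LYP-D3(BJ)/def2-SVP the barrier, counted from the separated molecules, rises by 3.5 kcal/mol; both barriers are in electronic energy in the gas phase.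

What remains is where the step leads. The path ends with a reaction energy of -44.3 kcal/mol at ωB97M-V/def2-TZVP//B3LYP-D3(BJ)/def2-SVP in the gas phase, in electronic energy, between the minima at the two ends of the path. The geometry's own level has a reaction energy of -40.6 kcal/mol at B3LYP-D3(BJ)/def2-SVP in the gas phase, in electronic energy, between the minima at the two ends of the path. The calculation adds a reaction energy of -52.8 kcal/mol at ωB97M-V/def2-TZVP//B3LYP-D3(BJ)/def2-SVP in the gas phase, in electronic energy, between the separate, relaxed molecules of the two sides. The blind forecast of -42.0 kcal/mol for the reaction energy in electronic energy between the separate, relaxed molecules of the two sides at ωB97M-V/def2-TZVP//B3LYP-D3(BJ)/def2-SVP in the gas phase turned out 10.8 kcal/mol too high.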